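The propanoyl member: `CCC(=O)C(C)(C)[c:3]1[n:8][s:9][c:1](=O)[o:6]1>>CCC(=O)C(C)(C)[C:3]#[N+:8][S-:9].O=[C:1]=[O:6]`. The (methoxycarbonyl)methyl member: `COC(=O)CC(C)(C)[c:3]1[n:8][s:9][c:1](=O)[o:6]1>>COC(=O)CC(C)(C)[C:3]#[N+:8][S-:9].O=[C:1]=[O:6]`. Taken from left to right as drawn, each of the two reactions is a loss of carbon dioxide from a 1,3,4-oxathiazol-2-one to a nitrile sulfide.

Both members have on the left-hand side a five-membered ring with an exocyclic carbonyl oxygen, joined through one ring carbon to a carbon that bears two methyl groups. Round the ring, the atoms are C3, N8, S9, C1 and O6; the exocyclic oxygen stands on C1 and the dimethyl-bearing carbon on C3. The right-hand side of each reaction holds two separate molecules: carbon dioxide, made up of C1, O6 and the exocyclic oxygen, and a nitrile sulfide, a chain with C3, N8 and S9 bonded in that order, a positive formal charge on N8 and a negative one on S9. The ring bonds C3-O6 and S9-C1 are gone on that side. C1-O6 rises to a double bond, and C3-N8 is drawn as a triple bond. The one changed group stands on the dimethyl-bearing carbon: a propanoyl group in the propanoyl member, a (methoxycarbonyl)methyl group in the (methoxycarbonyl)methyl member. On the left-hand side that carbon is next to C3, and the group itself holds none of the changing bonds. On the right-hand side the group keeps this place in the nitrile sulfide.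

The reaction energies compared are electronic ones, from the single level B3LYP-D3(BJ)/def2-SVP; two reaction energies within 1.0 kcal/mol of each other are too close to call; otherwise the more negative one is named as the lower; reactants and products keep their gas-phase structures, and the solvent model is applied to these in a single-point calculation; one definition serves both members: right-hand side less left-hand side, taken between the separate, relaxed molecules of the two sides. Taken in the gas phase, the reaction energy is 16.4 kcal/mol in the propanoyl member's case and 17.2 kcal/mol in the (methoxycarbonyl)methyl member's; with a difference of 0.8 kcal/mol no lower member is named. The reaction energies in a conductor-like polarizable continuum model of acetonitrile are 13.5 kcal/mol (the propanoyl member) and 14.8 kcal/mol (the (methoxycarbonyl)methyl member); the two differ by 1.3 kcal/mol, with the propanoyl member the lower. The difference, the (methoxycarbonyl)methyl member's reaction energy less the propanoyl member's, is itself a reaction energy: that of a formal exchange, the (methoxycarbonyl)methyl member's reaction run forwards and the propanoyl member's run backwards. As the medium changes, the propanoyl member's reaction energy shifts by -2.9 kcal/mol, the (methoxycarbonyl)methyl member's by -2.4 kcal/mol; the difference between the two changes by 0.5 kcal/mol, from +0.8 kcal/mol to +1.3 kcal/mol. Within the class (189 counted pairs from 157 reactions), a reaction energy shifts by 2.4 kcal/mol in the median, a difference by 0.3 kcal/mol (sizes only); eight in ten differences change by 0.8 kcal/mol at most; of 50 pairs with a lower member in the gas phase, that member is still the lower in the conductor-like model of acetonitrile in 33, the other one in none, and the call is too close in 17; this pair is one of the pairs counted for the class. In the case of one more pair from this class, the difference in the gas phase is kept as the estimate in the conductor-like model of acetonitrile, with 0.8 kcal/mol either way covering eight cases out of ten; in 33 of the 50 ranked pairs the lower member stays the same; single reaction energies are shifted at least twice as much, 2.4 kcal/mol against 0.3 kcal/mol in the median; the accuracy of the continuum model is not what these counts test. Held against that rule, this pair's difference changes by 0.5 kcal/mol, within the rule's 0.8 kcal/mol; and a ranking is possible in the conductor-like model of acetonitrile (the propanoyl member lower) but not in the gas phase.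

How often such an estimate holds was counted on some computed cases of the class; for further cases it may hold less often.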